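`c1cc([C:2](/[CH:5]=[CH:8]\[CH:3]=[CH2:1])=[CH2:6])ccn1`

Bonds to account for, by label: C1-C6 forms, and it is the one new bond of this step, joining the two methylene ends of the chain. C3-C8 rises to a double bond. C5-C2 rises to a double bond. C1-C3 drops to a single bond, C8-C5 drops to a single bond, and C2-C6 drops to a single bond. Nothing breaks as drawn: the three double bonds of the open chain turn into two double bonds and one new single bond.

The whole change, with labels on the reacting atoms: `c1cc([C:2](/[CH:5]=[CH:8]\[CH:3]=[CH2:1])=[CH2:6])ccn1>>c1cc([C:2]2=[CH:5][CH:8]=[CH:3][CH2:1][CH2:6]2)ccn1`.

Now the molecules. The reactant is `C=C/C=C\C(=C)c1ccncc1`, labelled `c1cc([C:2](/[CH:5]=[CH:8]\[CH:3]=[CH2:1])=[CH2:6])ccn1`. Its reacting part is an open chain of six carbons, a conjugated triene, and walking along it gives C6, C2, C5, C8, C3, C1. The two ends, C6 and C1, are methylene groups. C5, C8 and C3 each carry one hydrogen. The central double bond is drawn cis, with C2 and C3 on the same side of it.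

The one substituent on the chain is a pyridine ring. It stands on C2, the carbon next to the C6 end, and it is attached through the ring carbon opposite the pyridine nitrogen. That nitrogen carries no label and belongs to none of the bonds that change.

The product is `C1=CCCC(c2ccncc2)=C1`, labelled `c1cc([C:2]2=[CH:5][CH:8]=[CH:3][CH2:1][CH2:6]2)ccn1`. It is a cyclohexadiene: one six-membered carbon ring with a pyridine ring attached to it. Going round the new ring gives C1, C6, C2, C5, C8, C3. C1 and C6 are now neighbouring methylene groups in the ring. The pyridine ring stays on C2, which is now a ring carbon at one end of the diene and stands between C6 and C5.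

A card of this reaction's class is counted over 39 reactions that we have computed ourselves, each with a path that joins its two ends; each is, as drawn, a 6 pi electrocyclic ring closure; all of them start from a 2-substituted hexatriene. The level is ωB97M-V/def2-TZVP//B3LYP-D3(BJ)/def2-SVP in the gas phase, the energies are electronic, and a barrier counts from the minimum at the reactant end of the path. From 21.2 kcal/mol to 24.1 kcal/mol run the middle eight tenths of the card's barriers; the median of all is 22.8 kcal/mol. The card's test on itself: each member is left out in turn and given the median of the others; the mean absolute error is 1.0 kcal/mol, and 90% of the estimates lie within two kcal/mol. This reaction's own estimate, made without it, is 22.8 kcal/mol. Computed for this reaction itself, the barrier is 23.3 kcal/mol. Against the card's middle eight tenths this barrier lies inside the span. The estimate is 0.5 kcal/mol too low; this miss is about as large as the card's mean error, 1.0 kcal/mol. At the saddle point, C1-C6: between 2.27 Å and 2.29 Å in eight of ten of the card's reactions, 2.28 Å by the card's estimate, 2.27 Å in the calculation. As judged by how far its bonds have changed, the saddle point is central.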